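Question: in the step `C[BH-:1](C)/[O+:2]=[CH:4]/CC1CCCC1>>C[B:1](C)[O:2][CH2:4]CC1CCCC1`, which bonds change between which atoms, and how far does its barrier depend on the kind of calculation behind it?

B1 in the reactant `C[BH-:1](C)/[O+:2]=[CH:4]/CC1CCCC1` bears two methyl groups and the hydrogen H1, is bonded to O2, and carries a formal negative charge. O2 carries a formal positive charge and has no neighbours beyond B1 and C4, to which it is joined by a double bond. C4 bears one hydrogen of its own and a methylene group. This methylene group links C4 to a saturated carbocycle. That ring has five carbon atoms. Neither the ring nor the two methyl groups on B1 changes its bonds in this step. The two parts of the reactant are dimethylborane and cyclopentylacetaldehyde, joined through B1-O2.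

As drawn, from left to right, this step is a hydride shift from boron to carbon in the Lewis adduct of a borane and a carbonyl compound.

Four atoms carry the change: B1, O2, C4 and H1. One bond breaks, B1-H1, and one forms, H1-C4. C4-O2 drops to a single bond. B1-O2 is drawn as a single bond on both sides of the arrow. What is new in the product `C[B:1](C)[O:2][CH2:4]CC1CCCC1` is the H1-C4 bond: C4 now bears two hydrogens and is a methylene carbon, O2 is neutral with single bonds to B1 and C4, and B1 is neutral and bears the two methyl groups and O2.

On geometries from B3LYP-D3(BJ)/def2-SVP throughout: electronic energies in the gas phase, with barriers from the reactant at its lowest located minimum. From B3LYP-D3(BJ)/def2-SVP to B3LYP-D3(BJ)/def2-TZVP this step's barrier goes from 12.4 kcal/mol to 12.0 kcal/mol: by -0.4 kcal/mol. That move has a median of -0.8 kcal/mol in its class (151 steps computed alike) and runs from -1.3 kcal/mol to -0.3 kcal/mol in eight of ten: this step lies inside that span. In eight of ten or more of these steps the class's median, added to the barrier at B3LYP-D3(BJ)/def2-SVP, gave the barrier at B3LYP-D3(BJ)/def2-TZVP to within 0.5 kcal/mol: on a next step of the class computed alike allow for that much. On this step itself 12.4 kcal/mol with the median added gives 11.6 kcal/mol, 0.4 kcal/mol from the 12.0 kcal/mol at B3LYP-D3(BJ)/def2-TZVP: within that allowance; taken as it is, the barrier at B3LYP-D3(BJ)/def2-SVP misses that at B3LYP-D3(BJ)/def2-TZVP by 0.4 kcal/mol; this step is one of the 151 steps counted.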